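In the reactant `CO/[C:2]([CH:8]=[CH2:7])=[CH:9]\COC/[CH:5]=[CH:1]/C(F)(F)F` a methoxy group sits on C2, which is double-bonded to C9 and singly bonded to C8, and C8 is double-bonded to C7. A trifluoromethyl group sits on C1, which is double-bonded to C5. A chain of methylene, oxygen and methylene links C9 to C5. The whole step is drawn as `CO/[C:2]([CH:8]=[CH2:7])=[CH:9]\COC/[CH:5]=[CH:1]/C(F)(F)F>>CO[C:2]1=[CH:8][CH2:7][C@@H:1](C(F)(F)F)[C@@H:5]2COC[C@H:9]12`. As drawn, from left to right, this step is an intramolecular Diels-Alder reaction. C7-C1 and C9-C5 form as new bonds, C8-C2 rises to a double bond, and C7-C8, C2-C9 and C1-C5 each drop to a single bond. The product `COC1=CC[C@@H](C(F)(F)F)[C@@H]2COC[C@H]12` has a five-membered ring containing the oxygen fused to a six-membered carbon ring.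

The forecaster reasoned that the methoxy group would make the diene electron-rich and the trifluoromethyl group would make the alkene electron-poor. That match should lower the barrier against an unactivated pair. The forecaster argued that the tether would put C7 onto the carbon bearing the trifluoromethyl group, so that the polar assistance would be only partial, but was probably mistaken to see a mismatch there, since joining the diene's nucleophilic end, C9, to C5 is the usual matched orientation. Some compression in the forming five-membered ring was expected as well. The forecaster concluded that the barrier would be that of a moderately activated reaction. Turning two carbon-carbon pi bonds into two sigma bonds should be strongly exothermic. Ring tension in the fused product and the trifluoromethyl group beside the fusion were expected to give some of that back. The net energy should be clearly downhill, though somewhat short of a simple intermolecular case.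

A convention comes before any figure: unless something else is named, an energy here is an electronic energy at ωB97M-V/def2-TZVP on geometries from B3LYP-D3(BJ)/def2-SVP in the gas phase, and a barrier is counted from the reactant at its lowest located minimum. On that footing the calculation arrives at a barrier in electronic energy above the reactant at its lowest located minimum at ωB97M-V/def2-TZVP//B3LYP-D3(BJ)/def2-SVP in the gas phase that comes to 22.8 kcal/mol. The blind forecast of 24.0 kcal/mol for the barrier in electronic energy above the reactant at its lowest located minimum at ωB97M-V/def2-TZVP//B3LYP-D3(BJ)/def2-SVP in the gas phase was 1.2 kcal/mol too high, which counts as a hit. The count can also start elsewhere, and the computed path offers a barrier in electronic energy above the minimum at the reactant end of the path at ωB97M-V/def2-TZVP//B3LYP-D3(BJ)/def2-SVP in the gas phase that comes to 22.8 kcal/mol.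

The method can be varied while the structures stay fixed: the barrier in electronic energy above the reactant at its lowest located minimum in the gas phase, always with the saddle point and the minima on both sides as optimised at B3LYP-D3(BJ)/def2-SVP, comes to 18.5 kcal/mol at B3LYP-D3(BJ)/def2-SVP, 18.7 kcal/mol at B3LYP-D3(BJ)/6-31G(d), 23.6 kcal/mol at ωB97X-D/6-311+G(d,p), 22.3 kcal/mol at ωB97X-D/def2-SVP and 22.8 kcal/mol at ωB97M-V/def2-TZVP. With the functional kept, going from B3LYP-D3(BJ)/def2-SVP to B3LYP-D3(BJ)/6-31G(d)//B3LYP-D3(BJ)/def2-SVP, in electronic energy in the gas phase, moves the barrier, counted from the reactant at its lowest located minimum, by 0.2 kcal/mol, which counts as about the same. On the same basis set, going from B3LYP-D3(BJ)/def2-SVP to ωB97X-D/def2-SVP//B3LYP-D3(BJ)/def2-SVP, in electronic energy in the gas phase, raises the barrier, counted from the reactant at its lowest located minimum, by 3.8 kcal/mol. One further pairing completes the series: going from B3LYP-D3(BJ)/def2-SVP to ωB97X-D/6-311+G(d,p)//B3LYP-D3(BJ)/def2-SVP, in electronic energy in the gas phase, raises the barrier, counted from the reactant at its lowest located minimum, by 5.1 kcal/mol.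

Continuum models of two solvents close the comparison. Going from the gas phase to a conductor-like polarizable continuum model of acetonitrile at B3LYP-D3(BJ)/def2-SVP, in electronic energy, moves the barrier, counted from the reactant at its lowest located minimum, by 0.8 kcal/mol, which counts as about the same, and going from the gas phase to the SMD (solvation model based on density) continuum model of acetonitrile at B3LYP-D3(BJ)/def2-SVP, in electronic energy, moves the barrier, counted from the reactant at its lowest located minimum, by 0.7 kcal/mol, which counts as about the same. For the other solvent, going from the gas phase to a conductor-like polarizable continuum model of toluene at B3LYP-D3(BJ)/def2-SVP, in electronic energy, moves the barrier, counted from the reactant at its lowest located minimum, by 0.4 kcal/mol, which counts as about the same, and going from the gas phase to the SMD (solvation model based on density) continuum model of toluene at B3LYP-D3(BJ)/def2-SVP, in electronic energy, moves the barrier, counted from the reactant at its lowest located minimum, by 0.4 kcal/mol, which counts as about the same.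

The step ends with a reaction energy in electronic energy between the minima at the two ends of the path at ωB97M-V/def2-TZVP//B3LYP-D3(BJ)/def2-SVP in the gas phase that comes to -47.4 kcal/mol. The second count gives a reaction energy in electronic energy between the separate, relaxed molecules of the two sides at ωB97M-V/def2-TZVP//B3LYP-D3(BJ)/def2-SVP in the gas phase that comes to -47.4 kcal/mol. The geometry's own level has a reaction energy in electronic energy between the minima at the two ends of the path at B3LYP-D3(BJ)/def2-SVP in the gas phase that comes to -43.4 kcal/mol. As to the energy of the whole step, the blind forecast of -33.0 kcal/mol for the reaction energy in electronic energy between the separate, relaxed molecules of the two sides at ωB97M-V/def2-TZVP//B3LYP-D3(BJ)/def2-SVP in the gas phase was 14.4 kcal/mol too high.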